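The task is to work out, for the step `N#CC[N:9]=[N+:3]=[N-:6].FC(F)C[C:5]#[CH:8]>>N#CC[n:9]1[n:3][n:6][cH:8][c:5]1CC(F)F`, how high the barrier is, how long the two forming bonds are at the transition state, and where on the path that transition state stands.

Seeing the structures, the forecaster thought that the cyano group should draw electrons from the azide and should leave it less nucleophilic.

The step drawn here, read from left to right, is a 1,3-dipolar cycloaddition of an azide to an alkyne.

Partner A is `N#CC[N:9]=[N+:3]=[N-:6]`, which bears N3, N6 and N9, and partner B is `[CH:8]#[C:5]CC(F)F`, which bears C5 and C8.

Read from the drawing, the cyano group is joined through a methylene to N9, the difluoroethyl group stands on C5, and C8 carries the one alkyne hydrogen. N3 is the central nitrogen of the azide and N6 its terminal one, while C5 and C8 are the two carbons of the triple bond. N9-C5 and N6-C8 are the two new bonds, and the product holds a ring of five atoms: N9, N3, N6, C8 and C5. The cyano group and the two fluorines stay as they are in the drawn change.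

The forecaster reasoned that the methylene would insulate the alkyne from the fluorines, and it expected partner B to behave close to an ordinary terminal alkyne. It reasoned that both partners should be somewhat electron-poor, and it expected no strong pairing of donor and acceptor between them. From this the forecaster concluded that the barrier should get no help from such a pairing.

For the lengths, the forecaster reasoned that C8 would be the more accessible carbon, and it mistook N6 for the more nucleophilic nitrogen, which in an azide is the substituted one, here N9. N6-C8 should then be the shorter of the two forming bonds at the transition state. N9-C5 should be the longer one between the two substituted atoms. The forecaster argued that the alkyne and the azide should both have to bend. It concluded that the transition state would be central on the path.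

Now to the calculation. Here the level is ωB97M-V/def2-TZVP//B3LYP-D3(BJ)/def2-SVP in the gas phase, energies are told in electronic energy and a barrier is measured from the complex of the two partners, save where something else is named. How high is the barrier? Level after level on the same structures (the saddle point and the minima on both sides, from B3LYP-D3(BJ)/def2-SVP), the barrier in electronic energy above the complex of the two partners in the gas phase reads 19.0 kcal/mol at B3LYP-D3(BJ)/def2-SVP, 24.3 kcal/mol at M06-2X/6-311+G(d,p), 18.5 kcal/mol at PBE0-D3(BJ)/def2-SVP, 22.0 kcal/mol at ωB97X-D/def2-SVP and 23.6 kcal/mol at ωB97M-V/def2-TZVP. The blind forecast of 26.0 kcal/mol for the barrier in electronic energy above the complex of the two partners at ωB97M-V/def2-TZVP//B3LYP-D3(BJ)/def2-SVP in the gas phase proved 2.4 kcal/mol too high. Beyond the saddle point the path runs on to the product, with a -69.8 kcal/mol reaction energy at ωB97M-V/def2-TZVP//B3LYP-D3(BJ)/def2-SVP in the gas phase, in electronic energy, between the minima at the two ends of the path.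

What does the saddle point look like? Its reacting atoms form a ring of five atoms. The optimised structure has N9-C5 measuring 2.24 Å at the transition state. The forecast of 2.30 Å for N9-C5 proved 0.06 Å too long, which counts as a hit. For the bond from the terminal nitrogen to the terminal carbon, the saddle point has N6-C8 measuring 2.14 Å. The forecast of 2.15 Å for N6-C8 proved 0.01 Å too long, which counts as a hit. The path ends in the product ring with N9-C5 measuring 1.37 Å at the product end of the path and N6-C8 measuring 1.36 Å.

What does it take to reach that geometry? The electronic distortion energy of partner B at B3LYP-D3(BJ)/def2-SVP in the gas phase, 9.0 kcal/mol, is smaller than that of partner A, 18.5 kcal/mol. Set against this distortion stands an electronic interaction energy of -16.2 kcal/mol between the two distorted partners at the transition state at B3LYP-D3(BJ)/def2-SVP in the gas phase.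

The remaining question is the look of the transition state. By bond order is meant the Wiberg bond order in the IAO basis, by charge the IAO charge, at B3LYP-D3(BJ)/def2-SVP. The saddle point holds an N9-C5 bond order of 0.25 at the transition state and an N6-C8 bond order of 0.32. Within the azide unit and the alkyne unit the same structure shows an N9-N3 bond order of 1.44, an N3-N6 bond order of 2.13 and a C5-C8 bond order of 2.54. Counted as progress, N9-C5 has made 20% of its change in bond order, and N6-C8 has made 23% of its change in bond order. The two forming bonds have made 22% of their change in bond order on average. The calculation assigns a synchronicity of 0.93 at the transition state, and N6-C8 and N9-C5 are about equally far along at the transition state. The blind forecast that the transition state would be central does not hold: the transition state is early.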